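`C[N:9]=[O:2].C=[C:1](C)[O:7]C`

The forecaster pictured a four-centre exchange on first seeing the two structures. C1 should bond to the oxygen O2 of the nitroso group, and O7 should leave C1 and be delivered to the nitrogen N9. All of this was expected to happen in one motion around a ring of C1, O2, N9 and O7.

Partner A is `C[N:9]=[O:2]`, which bears O2 and N9, and partner B is `C=[C:1](C)[O:7]C`, which bears C1 and O7. As drawn, N9 carries a methyl group and a double bond to O2. C1 carries a methyl group, a double bond to a methylene end, and O7, which bears a methyl group of its own. C1-O2 and O7-N9 form, C1-O7 breaks, and N9-O2 drops to a single bond.

What should such an exchange cost? The forecaster reasoned that the atoms would have to bend out of their preferred angles in so tight a ring. It argued that the carbon-oxygen bond to be broken was strong. It thought that the nitroso group would have to give up its double-bond character as well. The forecaster concluded that the step should be costly.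

How long should the forming bonds be at the saddle point? The forecaster expected both to be partly made. C1-O2 was expected to be the longer of the two because it would form onto a carbon with developing positive character. O7-N9 should be the shorter because a lone pair of O7 would push onto an electrophilic nitrogen.

Where on the path should the saddle point lie? The forecaster reasoned that one strong bond would break while two moderately strong ones would form. It expected a transition state roughly midway between the two ends.

Now the calculation. What kind of path connects the two ends? The path has a single stage, and the saddle point has a single imaginary frequency of 801i cm-1.

How high is the climb? The level is ωB97M-V/def2-TZVP//B3LYP-D3(BJ)/def2-SVP in the gas phase and the energies are given in electronic energy, unless something else is named; a barrier is counted from the complex of the two partners. On the geometries optimised at B3LYP-D3(BJ)/def2-SVP, the saddle point's and those of the minima on both sides, the barrier in electronic energy above the complex of the two partners in the gas phase comes to 72.0 kcal/mol at B3LYP-D3(BJ)/def2-SVP, 78.1 kcal/mol at M06-2X/def2-TZVP and 74.9 kcal/mol at ωB97M-V/def2-TZVP. The blind forecast of 38.0 kcal/mol for the barrier in electronic energy above the complex of the two partners at ωB97M-V/def2-TZVP//B3LYP-D3(BJ)/def2-SVP in the gas phase was 36.9 kcal/mol too low.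

What is the energy spent on? The electronic distortion energy of partner B at B3LYP-D3(BJ)/def2-SVP in the gas phase, 59.2 kcal/mol, is larger than that of partner A, 10.8 kcal/mol. Between the distorted partners stands an electronic interaction energy of -0.5 kcal/mol between the two distorted partners at the transition state at B3LYP-D3(BJ)/def2-SVP in the gas phase. Across the whole step the calculation gives a reaction energy of 5.9 kcal/mol in electronic energy between the minima at the two ends of the path at ωB97M-V/def2-TZVP//B3LYP-D3(BJ)/def2-SVP in the gas phase.

Next, the bonds of the ring. The path closes on O7-N9 measuring 1.41 Å at the product end of the path, and the saddle point has O7-N9 measuring 1.75 Å at the transition state. The forecast of 1.85 Å for O7-N9 was 0.10 Å too long, which counts as a hit. The other new bond shows C1-O2 measuring 1.38 Å at the product end of the path and C1-O2 measuring 1.75 Å at the transition state. The forecast of 1.95 Å for C1-O2 was 0.20 Å too long. The bond being given up shows C1-O7 measuring 1.37 Å at the reactant end of the path and C1-O7 measuring 1.79 Å at the transition state.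

How far have the bonds come at the saddle point? By bond order is meant the Wiberg bond order in the IAO basis, by charge the IAO charge, at B3LYP-D3(BJ)/def2-SVP. The optimised structure shows a bond order of 0.59 for O7-N9 at the transition state, a bond order of 0.52 for C1-O2 and a bond order of 0.49 for C1-O7. The nitroso bond has a bond order of 1.24 for N9-O2. Along the path O7-N9 and C1-O7 change together, and along the path C1-O7 and C1-O2 change together. On average the three forming and breaking bonds stand at 54% of their change in bond order at the transition state. The blind forecast that the transition state would be central holds: the transition state is central.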